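`C[C:1]#[CH:8].C1CC1[S:4][OH:9]>>C/[CH:1]=[CH:8]/[S@:4](C1CC1)=[O:9]`

`C[C:1]#[CH:8].C1COC([S:4][OH:9])O1>>C/[CH:1]=[CH:8]/[S@:4](C1OCCO1)=[O:9]`

Taken from left to right as drawn, each of the two reactions is a syn addition of a sulfenic acid to an alkyne over five centres, giving the vinyl sulfoxide.

The single change between the cyclopropyl member and the 1,3-dioxolan-2-yl member is one group: a three-membered carbon ring in the cyclopropyl member, and in the 1,3-dioxolan-2-yl member a five-membered ring with two oxygen atoms, bound through the carbon that lies between those oxygens. On the left-hand side of each member stand two molecules: the same alkyne in both, with a methyl group on C1 and a hydrogen on C8, and a sulfenic acid, in which S4 bears the changed group and O9, and O9 bears H9. The right-hand side is one molecule, a vinyl sulfoxide. It has two bonds that the left-hand side lacks: C1-H9 and C8-S4. The O9-H9 bond is gone. C1-C8, a triple bond on the left-hand side, is a double bond on the right-hand side, and the sulfur-oxygen bond, single on the left-hand side, is drawn double on the right-hand side. The changed group stands directly on S4 on both sides, and S4 is itself an atom whose bonds change. On the right-hand side, S4 joins the group to C8 and O9.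

What is compared throughout is the electronic reaction energy in the gas phase; lower means further towards the negative; at 1.0 kcal/mol or less apart, two reaction energies are too close to call; reactants and products keep the structures optimised at B3LYP-D3(BJ)/def2-SVP, at whichever level their energy is computed; both reaction energies are defined alike: the difference between the separate, relaxed molecules of the two sides, with the left-hand side subtracted.

At B3LYP/def2-SVP the reaction energy of the cyclopropyl member is -20.4 kcal/mol and that of the 1,3-dioxolan-2-yl member -19.0 kcal/mol; the difference comes to 1.4 kcal/mol, and the lower value belongs to the cyclopropyl member.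

At B3LYP-D3(BJ)/def2-SVP the cyclopropyl member shows a reaction energy of -26.3 kcal/mol, the 1,3-dioxolan-2-yl member one of -25.2 kcal/mol: a difference of 1.1 kcal/mol, and the cyclopropyl member lies lower.

Subtracting the cyclopropyl member's reaction energy from the 1,3-dioxolan-2-yl member's gives the energy of a formal exchange: the 1,3-dioxolan-2-yl member's reaction forwards, the cyclopropyl member's backwards.

Between B3LYP/def2-SVP and B3LYP-D3(BJ)/def2-SVP the shifts in reaction energy are -5.9 kcal/mol for the cyclopropyl member, -6.2 kcal/mol for the 1,3-dioxolan-2-yl member; the difference between the two changes by 0.3 kcal/mol, from +1.4 kcal/mol to +1.1 kcal/mol.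

For this class the count runs over 279 pairs, which draw on 200 reactions: the median shift of a reaction energy is 6.6 kcal/mol in size, the median change of a difference 0.4 kcal/mol; eight in ten differences change by 0.9 kcal/mol or less; ranking is possible at B3LYP/def2-SVP for 184 pairs: at B3LYP-D3(BJ)/def2-SVP the ranking comes out the same in 170, opposite in none, too close to call in 14; this pair was itself counted for the class.

Looking ahead to the next pair of this class, the difference at B3LYP/def2-SVP is kept as the estimate at B3LYP-D3(BJ)/def2-SVP, with 0.9 kcal/mol either way covering eight cases out of ten; the lower member stays the lower in 170 of 184 pairs that can be ranked; one reaction energy alone shifts by 6.6 kcal/mol in the median, at least double the 0.4 kcal/mol of a difference; the accuracy of either level is not what these counts test.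

Held against that rule, this pair's difference changes by 0.3 kcal/mol, within the rule's 0.9 kcal/mol; the cyclopropyl member stays the lower member, at B3LYP/def2-SVP and at B3LYP-D3(BJ)/def2-SVP.

How often such an estimate holds was counted on some computed cases of the class; for further cases it may hold less often.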